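Bonds at stake in `F[Si:1](F)(F)[CH2:8]/[CH:5]=[CH:6]/C1OCCO1>>F[Si:1](F)(F)[C@@H:6](C1OCCO1)[CH:5]=[CH2:8]`: Si1-C6 forms and Si1-C8 breaks, in the same step, with silicon travelling from one end of a three-carbon chain to the other. The reactant is an allylsilane. Si1 carries three fluorines and one carbon neighbour, C8, a methylene end. C8 is joined to C5, and C5 and C6 share the double bond, each with one hydrogen. C6 also carries a dioxolane ring, attached through the ring carbon that lies between the two oxygens. That ring has five atoms: two oxygens and three carbons. Worth keeping straight: the acetal carbon is next door to C6, the atom that receives silicon, and C5 bears only its hydrogen besides the chain. In the drawing, C8-C5 rises to a double bond and C5-C6 drops to a single bond. New in the product: C6 bears silicon, the ring and one hydrogen, and is a stereocentre as drawn, while C8 is a terminal methylene.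

A card (the numbers of one class's reactions, counted together) of this reaction's class rests on 34 reactions that we have computed ourselves; each is, as drawn, a 1,3-silyl shift of an allylsilane; they all start from an allylsilane with an (E) group at position 3 and three fluorines on silicon. A barrier counts from the minimum at the reactant end of the path; all energies are electronic, at ωB97M-V/def2-TZVP//B3LYP-D3(BJ)/def2-SVP in the gas phase. The card's barriers: median 47.0 kcal/mol; eight in ten from 44.6 kcal/mol to 50.2 kcal/mol. As an estimate for a member left out, the median of the others has a mean absolute error of 1.5 kcal/mol; for 71% of the members it lies within two kcal/mol. This reaction's own estimate, made without it, is 47.0 kcal/mol. This reaction's barrier from the calculation itself is 45.6 kcal/mol. Of the card's barriers eight in ten fill a range, and this one lies inside it. At 1.4 kcal/mol too high, the estimate's miss is about as large as the card's mean error of 1.5 kcal/mol. At the saddle point, for Si1-C6 eight of ten of the card's reactions have 2.14 Å to 2.20 Å, the card estimates 2.18 Å, and the calculation gives 2.18 Å; for Si1-C8 eight of ten of the card's reactions have 2.15 Å to 2.23 Å, the card estimates 2.21 Å, and the calculation gives 2.15 Å.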